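`FC(F)[C:4]#[N+:2][S-:9].FC(F)(F)[N:5]=[CH2:7]>>FC(F)[C:4]1=[N:2][S:9][CH2:7][N:5]1C(F)(F)F`

`[CH:4]#[N+:2][S-:9].FC(F)(F)[N:5]=[CH2:7]>>FC(F)(F)[N:5]1[CH:4]=[N:2][S:9][CH2:7]1`

One class holds both reactions shown: taken from left to right as drawn, either one is a 1,3-dipolar cycloaddition of a nitrile sulfide to an imine.

Same in the difluoromethyl member and the hydrogen member: the imine partner on the left-hand side, with its trifluoromethyl group on N5 and C7 as its methylene end, and the chain C4, N2, S9 of the nitrile sulfide, drawn with a positive charge on N2 and a negative charge on S9. Each left-hand side is two separate molecules. Each right-hand side is one neutral molecule, a five-membered ring. Its ring atoms, in order, are C4, N2, S9, C7 and N5. Bond changes, the same for both members: C4-N5 is a new bond, joining the nitrile carbon to the imine nitrogen, and S9-C7 is a new bond, joining the sulfur to the methylene carbon. N5-C7 drops to a single bond. C4-N2 drops to a double bond. The two formal charges are gone on the right-hand side. The one changed group sits on C4: a difluoromethyl group in the difluoromethyl member, a hydrogen in the hydrogen member. C4 is itself an atom whose bonds change. The group sits directly on it on both sides: at the end of the nitrile sulfide on the left, on the ring carbon between N2 and N5 on the right.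

The level B3LYP-D3(BJ)/def2-SVP and the gas phase are common to the four reaction energies; reactants and products keep the structures optimised at B3LYP-D3(BJ)/def2-SVP, where their harmonic frequencies are computed as well; a reaction energy is, for both members, the difference between the separate, relaxed molecules of the two sides, left-hand side subtracted from right-hand side; a difference of 1.0 kcal/mol or less is too close to call; above that, the lower reaction energy is the more negative or less positive one; in the free energies the temperature is 298.15 K and each molecule is an ideal gas at 1 atm; a product that is one molecule has less free motion than the two reactants had, and only the free energy counts that loss of entropy.

In electronic energy the reaction energy of the difluoromethyl member is -46.8 kcal/mol and that of the hydrogen member -45.9 kcal/mol; with a difference of 0.9 kcal/mol no lower member is named.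

The reaction energies in free energy are -28.9 kcal/mol (the difluoromethyl member) and -30.3 kcal/mol (the hydrogen member); the difference comes to 1.4 kcal/mol, and the lower value belongs to the hydrogen member.

Run the hydrogen member's reaction forwards and the difluoromethyl member's backwards, on paper: the energy of that exchange is the hydrogen member's reaction energy less the difluoromethyl member's.

As the kind of energy changes, the difluoromethyl member's reaction energy shifts by +17.9 kcal/mol, the hydrogen member's by +15.6 kcal/mol: the difference goes from +0.9 kcal/mol to -1.4 kcal/mol, a change of 2.3 kcal/mol.

For this class the count runs over 71 pairs, which draw on 58 reactions: signs aside, the median is 17.4 kcal/mol for a reaction energy's shift and 0.6 kcal/mol for a difference's change, and 1.9 kcal/mol bounds the change in eight pairs out of ten; ranking is possible in electronic energy for 54 pairs: in free energy the ranking comes out the same in 49, opposite in none, too close to call in 5; the pairs counted for the class include this pair.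

If a pair is a new one of this class, take the difference in free energy to be its value in electronic energy: within 1.9 kcal/mol of that value eight times out of ten; in 49 of the 54 ranked pairs the lower member stays the same; single reaction energies are shifted at least twice as much, 17.4 kcal/mol against 0.6 kcal/mol in the median; the counts compare one setting with the other and give no verdict on the harmonic treatment.

Held against that rule, this pair's difference changes by 2.3 kcal/mol, outside the rule's 1.9 kcal/mol; and a ranking is possible in free energy (the hydrogen member lower) but not in electronic energy.

How often such an estimate holds was counted on some computed cases of the class; for further cases it may hold less often.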